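`C/[CH:8]=[CH:4]/[CH:7]=[CH2:3].O=C[C:9](Cl)=[CH2:6]`

What does exchanging the methyl group on C8 of the diene for a methoxy group do to the barrier and the transition state of this cycloaddition?

Both reactions use the same dienophile, `[CH2:6]=[C:9](Cl)C=O`, whose C9 carries chlorine and the formyl group. In both, two bonds form, C3-C9 and C8-C6, and the reacting atoms form a ring of six atoms at an exo transition state, with the formyl group s-cis to the C9-C6 double bond. In the same step, C7-C4 rises to a double bond, while C3-C7, C4-C8 and C9-C6 drop to single bonds. The methyl member is drawn as `C/[CH:8]=[CH:4]/[CH:7]=[CH2:3].O=C[C:9](Cl)=[CH2:6]>>C[C@@H:8]1[CH:4]=[CH:7][CH2:3][C@@:9](Cl)(C=O)[CH2:6]1` and the methoxy member as `CO/[CH:8]=[CH:4]/[CH:7]=[CH2:3].O=C[C:9](Cl)=[CH2:6]>>CO[C@@H:8]1[CH:4]=[CH:7][CH2:3][C@@:9](Cl)(C=O)[CH2:6]1`.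

The one change sits directly on a reacting atom: C8 gains a bond to C6, and in the methoxy member it carries oxygen where the methyl member has carbon. Three questions are open. How high is the barrier in each member? What happens at C8-C6 and at C3-C9? How evenly do the two new bonds form?

For the energies, unless the sentence names something else, read every energy as electronic energy at ωB97M-V/def2-TZVP on geometries from B3LYP-D3(BJ)/def2-SVP in the gas phase and every barrier as measured from the separated molecules. Going from the methyl member to the methoxy member raises the barrier in electronic energy above the separated molecules at ωB97M-V/def2-TZVP//B3LYP-D3(BJ)/def2-SVP in the gas phase by 1.8 kcal/mol, from 16.5 kcal/mol to 18.3 kcal/mol.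

The changed group stands on C8. The bond to ask about now is C8-C6. The methyl member has C8-C6 at 2.05 Å at the transition state of the methyl member, and the methoxy member has C8-C6 at 2.08 Å at the transition state of the methoxy member. At the other end of the diene, C3-C9 at the transition state of the methyl member, 2.52 Å, is longer than that bond at the transition state of the methoxy member, 2.34 Å.

To follow how far each bond has come, note that the bond orders are of Wiberg's kind, in the IAO basis, at B3LYP-D3(BJ)/def2-SVP. Which of the two new bonds has come further in each member? C8-C6 is further along than C3-C9 at the transition state of the methyl member, and at the transition state of the methoxy member, C8-C6 is further along than C3-C9. For the pair of bonds as a whole, the mean share of their change in bond order that the two forming bonds have made at the transition state of the methyl member, 35%, and that at the transition state of the methoxy member, 37%, are about the same. On the place of the saddle point along the path, the transition state is early in both members.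

How evenly do the two bonds change? The synchronicity at the transition state of the methoxy member, 0.80, is larger than that at the transition state of the methyl member, 0.65.

Where does the step end? The reaction energy in electronic energy between the separate, relaxed molecules of the two sides at ωB97M-V/def2-TZVP//B3LYP-D3(BJ)/def2-SVP in the gas phase for the methyl member, -47.1 kcal/mol, is lower than that for the methoxy member, -43.2 kcal/mol.

The pair also has a second set of barriers: the barrier in electronic energy above the separated molecules at B3LYP-D3(BJ)/def2-SVP in the gas phase for the methyl member, 9.8 kcal/mol, is lower than that for the methoxy member, 12.1 kcal/mol.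

Does the C3-C9 distance at the transition state go along with the barrier here?

In this pair the lower barrier in electronic energy above the separated molecules at ωB97M-V/def2-TZVP//B3LYP-D3(BJ)/def2-SVP in the gas phase goes with the longer C3-C9 distance at the transition state.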